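In the reaction as drawn, `c1ccc([C:3]([CH:7]=[C:9]=[O:4])=[O:1])cc1.[CH2:6]=[O:8]>>c1ccc([C:3]2=[CH:7][C:9](=[O:4])[O:8][CH2:6][O:1]2)cc1`, the phenyl ring sits on C3, which also carries the carbonyl oxygen O1 and is joined through C7 to the ketene carbon C9. The ketene oxygen O4 stays on C9. The partner carbonyl, C6 with O8, is `[CH2:6]=[O:8]` in the hydrogen member and `[O:8]=[CH:6]C(F)(F)F` in the trifluoromethyl member. Two bonds form, O1-C6 and C9-O8, and C6 comes to stand between O1 and O8 in the drawn product, `[O:4]=[C:9]1[CH:7]=[C:3](c2ccccc2)[O:1][CH2:6][O:8]1`. The one change replaces a hydrogen on C6 by a trifluoromethyl group. The group stands directly on a reacting atom, and O8, which also takes a new bond, is bonded to that same carbon.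

From these structures the forecaster reasoned that the trifluoromethyl group would pull electron density away from C6 and O8. That pull was thought to weaken the lone-pair nucleophilicity of O8 toward C9, which by itself would slow the reaction. The same pull should also make C6 more electrophilic and destabilize the aldehyde carbonyl, so that O1-C6 would form more easily. The forecaster reasoned that formaldehyde was no sluggish reference, and that this would limit the gap between the two barriers. The forecaster concluded that the activation of C6 would outweigh the loss at O8, and that the trifluoromethyl member would have the lower barrier.

Energies are given in electronic energy at ωB97M-V/def2-TZVP//B3LYP-D3(BJ)/def2-SVP in the gas phase, unless something else is named, and a barrier is counted from the separated molecules. The blind forecast that the trifluoromethyl member would have the lower barrier holds: the barrier in electronic energy above the separated molecules at ωB97M-V/def2-TZVP//B3LYP-D3(BJ)/def2-SVP in the gas phase for the trifluoromethyl member, 1.0 kcal/mol, is lower than that for the hydrogen member, 3.0 kcal/mol. On the size of the difference, the blind forecast of 2.5 kcal/mol for the gap by which the trifluoromethyl member would lie below the other, both barriers taken in electronic energy above the separated molecules at ωB97M-V/def2-TZVP//B3LYP-D3(BJ)/def2-SVP in the gas phase, came out 0.5 kcal/mol too large, which counts as a hit. In the calculation, the barrier in electronic energy above the separated molecules at ωB97M-V/def2-TZVP//B3LYP-D3(BJ)/def2-SVP in the gas phase of the trifluoromethyl member lies 2.0 kcal/mol below that of the hydrogen member.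

Now to the transition states. The group stands on C6. The bond to ask about next is O1-C6. O1-C6 at the transition state of the hydrogen member, 2.19 Å, is longer than that bond at the transition state of the trifluoromethyl member, 1.99 Å. Then comes C9-O8, the other new bond, at the far end of the carbonyl. The two new bonds can be set beside each other within each structure. O1-C6 at the transition state of the hydrogen member, 2.19 Å, and C9-O8, 2.17 Å, are about the same. O1-C6 at the transition state of the trifluoromethyl member, 1.99 Å, is shorter than C9-O8, 2.14 Å.

Lengths are one measure of progress, and bond orders are the other: the bond orders are of Wiberg's kind, in the IAO basis, at B3LYP-D3(BJ)/def2-SVP. C9-O8 and O1-C6 are about equally far along at the transition state of the hydrogen member. The mean share of their change in bond order that the two forming bonds have made at the transition state of the trifluoromethyl member, 22%, is larger than that at the transition state of the hydrogen member, 16%, and the transition state is early in both members. How evenly do the two new bonds change? The synchronicity at the transition state of the hydrogen member, 0.98, is larger than that at the transition state of the trifluoromethyl member, 0.81.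

The step ends at the closed ring, in the trifluoromethyl member at `O=C1C=C(c2ccccc2)O[C@H](C(F)(F)F)O1`, and the reaction energy in electronic energy between the separate, relaxed molecules of the two sides at ωB97M-V/def2-TZVP//B3LYP-D3(BJ)/def2-SVP in the gas phase for the trifluoromethyl member, -33.3 kcal/mol, is higher than that for the hydrogen member, -35.2 kcal/mol. A second pair of barriers stands beside the first, and the barrier in electronic energy above the separated molecules at B3LYP-D3(BJ)/def2-SVP in the gas phase for the hydrogen member, -2.1 kcal/mol, is higher than that for the trifluoromethyl member, -5.3 kcal/mol.

Does the O1-C6 distance at the transition state go with the barrier in this pair?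

In this pair the lower barrier in electronic energy above the separated molecules at ωB97M-V/def2-TZVP//B3LYP-D3(BJ)/def2-SVP in the gas phase goes with the shorter O1-C6 distance at the transition state.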